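The reactant `C[CH:4]1[CH:5]=[N:1][C:3](=O)[O:9][CH2:8]1` is a six-membered ring as drawn. C4 carries a methyl group and is joined to the imine carbon C5 on one side and to the methylene carbon C8 on the other. N1 is double-bonded to C5 and single-bonded to C3, which bears an oxygen outside the ring and is joined to the ring oxygen O9. O9 is in turn joined to C8.

Which bonds must go? The products are `C/[CH:4]=[CH:5]/[N:1]=[C:3]=O` and `[O:9]=[CH2:8]`. C4-C8 breaks and C3-O9 breaks, and the ring falls into two fragments. Around what remains, C4-C5 rises to a double bond, C5-N1 drops to a single bond, C3-N1 rises to a double bond and C8-O9 rises to a double bond. The whole change reads `C[CH:4]1[CH:5]=[N:1][C:3](=O)[O:9][CH2:8]1>>C/[CH:4]=[CH:5]/[N:1]=[C:3]=O.[O:9]=[CH2:8]`.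

What would one expect from the structures alone? The forecaster pictured a single pericyclic passage and expected no intermediate on the way. The forecaster reasoned that C3-O9 would be eased by the nitrogen and oxygen already attached to C3. It thought the plain carbon-carbon bond C4-C8 had no such help and should change after it. The forecaster argued that two sigma bonds are traded for pi bonds at a cost in energy, so the transition state should be late. It reasoned that the heteroatoms and the small molecule released would ease the climb, while the need to break both bonds would keep the barrier up.

Now the path itself, and two conventions come with it. For the energies, what follows is electronic energy at B3LYP-D3(BJ)/def2-SVP in the gas phase wherever nothing else is named, with each barrier counted from the minimum at the reactant end of the path. For the bonds, bond orders are Wiberg bond orders in the IAO basis.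

Where is the top of the path, and where do the two breaking bonds stand there? In the calculation, 47% into the stretch of the path in which the bonds change, the electronic energy at B3LYP-D3(BJ)/def2-SVP in the gas phase stands at 40.0 kcal/mol above the minimum at the reactant end of the path; C4-C8 is 2.03 Å long (bond order 0.45), C3-O9 is 1.89 Å long (0.35). The reacting atoms form a ring of six atoms at this point.

How high is the climb? The path's own value is a barrier of 40.0 kcal/mol in electronic energy above the minimum at the reactant end of the path at B3LYP-D3(BJ)/def2-SVP in the gas phase. A single-point energy on the same geometry yields a barrier of 46.3 kcal/mol in electronic energy above the minimum at the reactant end of the path at ωB97M-V/def2-TZVP//B3LYP-D3(BJ)/def2-SVP in the gas phase. On the height, the blind forecast of 40.0 kcal/mol for the barrier in electronic energy above the minimum at the reactant end of the path at B3LYP-D3(BJ)/def2-SVP in the gas phase was exactly right, which counts as a hit.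

How is the position of the saddle point to be judged? The blind forecast that the transition state would be late holds: judged by how far the bond changes have come, the transition state is late.

What is left of the two bonds beyond the top, where formaldehyde is parting from the isocyanate fragment? The computed path shows that 75% into the stretch of the path in which the bonds change, the electronic energy at B3LYP-D3(BJ)/def2-SVP in the gas phase stands at 33.1 kcal/mol above the minimum at the reactant end of the path; C4-C8 is 2.31 Å long (bond order 0.17), C3-O9 is 2.16 Å long (0.11).

Is there a resting place anywhere between the ends? As to the course of the path, the blind forecast that the path would run in one stage holds: the path runs in one stage.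

Which of the two breaking bonds goes before the other? Regarding the sequence: the forecast that C3-O9 would change before C4-C8 along the path has the numbers leaning in its favour: the bond orders put C3-O9 ahead, though it does not lead by enough on every measure for a firm call.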